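The bonds to be made and the bonds to be given up can be read off the two sides as drawn: `C/[N+:3]([CH2-:4])=[CH:9]\C#N.FC(F)(F)C(F)(F)[CH:1]=[CH2:6]>>C[N:3]1[CH2:4][CH2:6][C@H:1](C(F)(F)C(F)(F)F)[C@@H:9]1C#N`. As drawn, from left to right, this step is a 1,3-dipolar cycloaddition of an azomethine ylide to an alkene.

Two molecules stand on the left. The first, `[CH2-:4]/[N+:3](C)=[CH:9]/C#N`, is the ylide. In it N3 carries a formal positive charge and C4, a methylene end, carries a formal negative charge. C9 is the other end of the ylide, and it carries the cyano group. The second molecule, `[CH2:6]=[CH:1]C(F)(F)C(F)(F)F`, is a terminal alkene with C6 as its methylene end, while C1 carries the pentafluoroethyl group. One molecule stands on the right, `CN1CC[C@H](C(F)(F)C(F)(F)F)[C@@H]1C#N`: a saturated five-membered ring holding one nitrogen, with no formal charges left on it.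

Each new bond joins one carbon of the ylide to one carbon of the alkene. C9-C1 forms between the cyano-bearing end of the ylide and the alkene carbon with the pentafluoroethyl group. C4-C6 forms between the two methylene ends, and this closes the ring. C1-C6 drops to a single bond. The double bond of the ylide, from its charged nitrogen to the cyano-bearing carbon, is also a single bond on the right. No bond is cut outright: what goes is the second bond of each of the two double bonds. C1 and C9 are stereocentres in the product, each drawn with one definite configuration.

Both reaction energies are taken between the separate, relaxed molecules of the two sides, the reactant side's energy being taken off the product side's; a single level serves throughout, B3LYP-D3(BJ)/def2-SVP in the gas phase, for geometries and harmonic frequencies too; in this class two molecules become one. For this step the calculation gives a reaction energy of -59.3 kcal/mol in electronic energy and of -54.1 kcal/mol with zero-point energy: its correction is +5.2 kcal/mol. Every vibration keeps some energy even at absolute zero, its zero-point energy; where two molecules join, part of their translation and rotation turns into new vibrations, which add to the product side's zero-point energy. Class aside, over 22,029 computed steps in which two molecules become one, none larger than 28 non-hydrogen atoms, the middle one of the corrections is +4.5 kcal/mol; four in five stay between +3.4 kcal/mol and +5.6 kcal/mol; so a step of no known class is estimated by its electronic reaction energy plus 4.5 kcal/mol, with 1.1 kcal/mol as the margin. That margin comes from the classes counted, most of them cycloadditions, and holds less often outside them. Set apart as this class, 449 counted steps show a median correction of +5.2 kcal/mol, with +4.6 kcal/mol to +6.3 kcal/mol for four in five; this step lies inside that range. On a further step of the class the estimate of the reaction energy with zero-point energy is its electronic reaction energy plus 5.2 kcal/mol, give or take 1.1 kcal/mol, as far as that range reaches from the median; both margins are on the correction between the two kinds of energy, neither on the level's own error. For this step the count of molecules alone leads to -54.8 kcal/mol, the calculation to -54.1 kcal/mol: a gap of 0.7 kcal/mol, inside the count's margin of 1.1 kcal/mol. With the class's median, -59.3 kcal/mol plus 5.2 kcal/mol, the estimate for this step, -54.1 kcal/mol, meets the computed value to the tenth; here the class's rule comes nearer.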